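Step to work through: `c12c(cccc1[C@H]1OC(=O)[C:9](=[CH2:5])C1)cccc2.C[C:8](C)C>>C[C:8](C)(C)[CH2:5][C:9]1C[C@@H](c2c3ccccc3ccc2)OC1=O`. C8 is the radical carbon of the tert-butyl radical, and it carries three methyl groups. C5 is the methylene end of the exocyclic double bond of the substrate, and it bears two hydrogens. C9 is the other alkene carbon and a member of the ring. Its ring neighbours are the carbonyl carbon of the ester group and a ring methylene. The ring has five atoms, and its remaining carbon bears a naphthyl group and the ring oxygen.

What happens here is an addition of a carbon radical to the methylene end of an alkene that bears a carbonyl group.

Bond bookkeeping: C5-C8 forms, and it is the one new bond. C5-C9 falls to a single bond. In the product, C9 is the radical carbon, bonded to the carbonyl carbon, and C5 is a methylene between C9 and the tert-butyl group.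

Open questions: how long is the new bond at the saddle point? Has C5-C9 stretched there? How high is the barrier, and where does the step end?

In the reactant there is a C5-C9 distance of 1.32 Å in the path's first minimum. The transition state has a C5-C8 distance of 2.37 Å in the transition state and a C5-C9 distance of 1.35 Å at the saddle point. In the product, the same two bonds show C5-C8 at 1.56 Å at the path's product end and a C5-C9 distance of 1.48 Å in the path's last minimum.

Now the energies.

Both energies and geometries are those of the neural network potential OrbMol v2.

Note for later: gas-phase free energy (low modes treated after Grimme, 1 atm and 298 K) is meant, counted from the complex of both partners. For C8 adding to C5, the calculation shows a 2.7 kcal/mol barrier. As for where the step ends, the computation finds a -23.8 kcal/mol reaction energy, from one end of the path to the other. The start is one located arrangement of the partners, in one conformer, which need not be the lowest. The potential approximates ωB97M-V in def2-TZVPD.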